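On the left of `CO[C:2]1=[C:8](c2ccccn2)[CH2:3][C:1](=O)[O:7][CH2:6]1>>CO[C:2]([C:8](c1ccccn1)=[CH2:3])=[CH2:6].O=[C:1]=[O:7]`, a methoxy group sits on C2, and a pyridyl group, joined through the ring carbon next to its nitrogen, sits on C8. The step drawn here, read from left to right, is a retro-hetero-Diels-Alder loss of carbon dioxide from a 3,6-dihydro-2-pyranone to a diene. The reactant `CO[C:2]1=[C:8](c2ccccn2)[CH2:3][C:1](=O)[O:7][CH2:6]1` is a six-membered ring of five carbons and the oxygen O7. C2 and C8 stand at the ends of its one carbon-carbon double bond, and neither bears a hydrogen. C3 is a methylene group between C8 and the carbonyl carbon C1; C6 is a methylene group between C2 and O7. C1 and O7 form the ester group of the ring, with the carbonyl oxygen on C1 standing outside the ring. Two bonds break, C3-C1 and C6-O7, and these are the two ring bonds that flank the O7-C1 link. The three atoms C1, O7 and the carbonyl oxygen make up `O=[C:1]=[O:7]`, carbon dioxide, and O7-C1 rises to a double bond. C3-C8 rises to a double bond, C2-C6 rises to a double bond, and C8-C2 drops to a single bond. The other product, `[CH2:6]=[C:2](OC)[C:8](=[CH2:3])c1ccccn1`, is an open chain of four carbons, C3, C8, C2 and C6, with a methylene carbon at each end.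

Every barrier is taken from the reactant at its lowest located minimum; barriers are told in electronic energy, at B3LYP-D3(BJ)/def2-SVP; every structure stays as optimised in the gas phase; a solvent model changes the energy alone. This step's barrier stands at 41.2 kcal/mol in the gas phase and at 39.2 kcal/mol in a conductor-like polarizable continuum model of toluene, and the shift is -2.0 kcal/mol. Taking the 493 counted steps of the class together, the same change of medium shifts the barrier by -1.2 kcal/mol in the median, and by -2.2 kcal/mol to -0.4 kcal/mol in eight of ten; this step, itself counted, lies within that span. Turning to a further step of this class, its barrier in the gas phase less 1.2 kcal/mol stands for the one in the conductor-like model of toluene, the margin being 1.0 kcal/mol, the span's greatest distance from the median; the margin speaks of the shift alone and leaves open whether the continuum model is right; the margin of this class is larger than half of its median shift (1.0 kcal/mol against 1.2 kcal/mol): in eight of ten counted steps the barrier shifts the same way, by -2.2 kcal/mol at one end and -0.4 kcal/mol at the other. On the present step 41.2 kcal/mol less 1.2 kcal/mol comes out at 40.0 kcal/mol, beside 39.2 kcal/mol computed in the conductor-like model of toluene, and that leaves 0.8 kcal/mol, inside the margin; had nothing been taken off, 2.0 kcal/mol would lie between the two.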